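`C=[C:9]([N:5]=[C:2]=N)[C:4](C)=O`

Notes to self, straight off the drawing: C4 is a ketone carbon with a methyl group and a carbonyl oxygen, C9 beside it carries a methylene end by a double bond, and N5 on C9 is bonded to C2, the central carbon of a carbodiimide unit whose far nitrogen bears one hydrogen: `C=[C:9]([N:5]=[C:2]=N)[C:4](C)=O>>[H]/N=[C:2](\[N:5]=[C:9]=C)[C:4](C)=O`. In this step, as in every member of its class, a carbon-carbon bond forms, a carbon-carbon bond breaks, a carbon-nitrogen single bond becomes a double bond and a carbon-nitrogen double bond becomes a single bond; the members are steps that start from one molecule, all from two public data sets and recomputed here. The class takes in which changing bonds share an atom and leaves out all else in a structure; in size the members go up to 10 non-hydrogen atoms. The reactant is an open chain, and C9 is the alkene carbon that holds both the acetyl group and the carbodiimide nitrogen. C2 starts with two neighbours, and both are nitrogens. The acetyl group changes its carbon in this step: C4-C9 breaks and C4-C2 is the new bond. Along the other side of the same atoms, C9-N5 rises to a double bond and N5-C2 drops to a single bond. At the saddle point, C2, C4, N5 and C9 form a ring of four atoms. Reactant and product are isomers. The product is an open-chain ketenimine: C9 now bears two double bonds, one to N5 and one to the methylene carbon, and the acetyl group is gone from it. C2 now bears the acetyl group, which gives it its only carbon neighbour, along with a single bond to N5 and a double bond to the nitrogen with the hydrogen. Both barriers count from the minimum at the reactant end of the path, at B3LYP-D3(BJ)/def2-SVP, with geometries and harmonic frequencies of that level, as an ideal gas at 298.15 K and 1 atm; in this class one molecule passes through the saddle point. From electronic to Gibbs free energy a barrier adds three changes: zero-point energy, thermal enthalpy, and entropy times minus the temperature. This step has an electronic barrier of 91.3 kcal/mol; in free energy it stands at 89.7 kcal/mol: a correction of -1.6 kcal/mol. -2.2 kcal/mol is the median correction over 139 of the class's steps, and -4.0 kcal/mol to -0.6 kcal/mol holds four in five of them; the step told here lies inside that range. A margin of 1.8 kcal/mol around the electronic barrier less 2.2 kcal/mol took in at least four in five of these steps: keep it for a further step. On this step the rule predicts 89.1 kcal/mol, the calculation finds 89.7 kcal/mol, 0.6 kcal/mol away, inside the margin.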